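What can be read off the drawing before anything is worked out? The reaction is `CC[CH:1]=[N+:6]=[N-:8].C[C:9]#[C:3]C(F)F>>CC[C@H:1]1[N:6]=[N:8][C:3](C(F)F)=[C:9]1C`. The diazo compound `CC[CH:1]=[N+:6]=[N-:8]` carries an ethyl group on C1, and its terminal nitrogen is N8. The alkyne `C[C:9]#[C:3]C(F)F` carries a methyl group on C9 and a difluoromethyl group on C3. Two new bonds form, C1-C9 and N8-C3. The product `CC[C@H]1N=NC(C(F)F)=C1C` holds a ring of five atoms.

The second member differs in one group: its alkyne is `C[C:9]#[C:3]c1ncco1`, with an oxazol-2-yl group on C3, and its product is `CC[C@H:1]1[N:6]=[N:8][C:3](c2ncco2)=[C:9]1C`. The change stands on an atom that gains a bond. The ethyl group on C1 and the methyl group on C9 are the same in both members.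

What should such a change do to the barrier? The forecaster reasoned that negative charge would collect on C3 at the transition state. The forecaster thought that the difluoromethyl group could act on C3 by induction alone. The forecaster argued that the oxazol-2-yl ring would conjugate with the triple bond and would spread the charge over its nitrogen and oxygen, but it was mistaken about the oxygen: of those two atoms, only the nitrogen can take the charge by conjugation. It expected conjugation to steady the starting alkyne somewhat and to take back part of that advantage. The forecaster concluded that the oxazol-2-yl member should have the lower barrier, by a gap that it named.

Barriers are counted from the complex of the two partners; unless something else is named they are given in electronic energy, in the gas phase, at ωB97M-V/def2-TZVP//B3LYP-D3(BJ)/def2-SVP. As to the ranking of the two members, the blind forecast that the oxazol-2-yl member would have the lower barrier does not hold: the barrier in electronic energy above the complex of the two partners at ωB97M-V/def2-TZVP//B3LYP-D3(BJ)/def2-SVP in the gas phase for the difluoromethyl member, 17.5 kcal/mol, is lower than that for the oxazol-2-yl member, 19.2 kcal/mol. The barrier in electronic energy above the complex of the two partners at ωB97M-V/def2-TZVP//B3LYP-D3(BJ)/def2-SVP in the gas phase of the oxazol-2-yl member lies 1.7 kcal/mol above that of the difluoromethyl member. The blind forecast of 1.5 kcal/mol for the gap by which the oxazol-2-yl member would lie below the other, both barriers taken in electronic energy above the complex of the two partners at ωB97M-V/def2-TZVP//B3LYP-D3(BJ)/def2-SVP in the gas phase, came out 3.2 kcal/mol too large.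

What do the two transition states look like? Before that can be asked, the terms must be fixed. By bond order is meant the Wiberg bond order in the IAO basis, by charge the IAO charge, at B3LYP-D3(BJ)/def2-SVP. Where on the path does each saddle point stand? The transition state is early in both members.

Does the group on C3 make itself felt on the carbon that bears it? The charge on C3 at the transition state of the difluoromethyl member, -0.14 e, is more negative than that at the transition state of the oxazol-2-yl member, -0.11 e. The other reacting atoms and the two forming bonds need checking as well. The two members are about the same in the mean share of their change in bond order that the two forming bonds have made, the charge on C1, the charge on N8 and the charge on C9, all at the transition state.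

How evenly do C1-C9 and N8-C3 change in each member? The synchronicity at the transition state of the difluoromethyl member, 0.83, is larger than that at the transition state of the oxazol-2-yl member, 0.73. Where does each step end, once the ring is closed? The reaction energy in electronic energy between the minima at the two ends of the path at ωB97M-V/def2-TZVP//B3LYP-D3(BJ)/def2-SVP in the gas phase for the difluoromethyl member, -56.0 kcal/mol, and that for the oxazol-2-yl member, -55.8 kcal/mol, are about the same.

How far does the difference between the members hang on the level of theory? The difluoromethyl member has a barrier for the difluoromethyl member of 16.7 kcal/mol in electronic energy above the complex of the two partners at B3LYP-D3(BJ)/def2-SVP in the gas phase. The oxazol-2-yl member comes to a barrier for the oxazol-2-yl member of 18.2 kcal/mol in electronic energy above the complex of the two partners at B3LYP-D3(BJ)/def2-SVP in the gas phase.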